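Let us start with what the board shows. The diene `[CH2:9]=[CH:7][C:1](=[CH2:6])F` carries fluorine on C1, with C6 and C9 as its end carbons. Its partner in one reaction is `O=C/[CH:2]=[CH:4]/C(F)(F)F`, and in the other it is `CO/[CH:4]=[CH:2]/C=O`. Both partners hold a double bond between C2 and C4, and both carry the aldehyde group on C2. On C4 we find the trifluoromethyl group in one and the methoxy group in the other. That is the one change, and it stands directly on an atom that gains a bond. We draw the new bonds: C6-C4 forms at the substituted carbon, C9-C2 forms at the aldehyde end, C7-C1 rises to a double bond while C9-C7, C1-C6 and C2-C4 drop to single bonds, and a ring of six atoms closes.

The forecaster reasoned that the aldehyde would make the C2-C4 double bond the electron-poor site. It reasoned that the methoxy group would feed its lone pair into that double bond against the aldehyde. A trifluoromethyl group should withdraw electron density and reinforce the aldehyde at both C2 and C4. The forecaster expected the trifluoromethyl member to have the lower barrier and guessed the size of the gap from these opposite pulls on one carbon.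

Unless something else is named, an energy here is an electronic energy at ωB97M-V/def2-TZVP on geometries from B3LYP-D3(BJ)/def2-SVP in the gas phase, and a barrier is counted from the separated molecules. The members are compared by their exo transition states, and the endo ones are left out. The blind forecast that the trifluoromethyl member would have the lower barrier holds: the barrier in electronic energy above the separated molecules at ωB97M-V/def2-TZVP//B3LYP-D3(BJ)/def2-SVP in the gas phase for the methoxy member, 25.0 kcal/mol, is higher than that for the trifluoromethyl member, 15.1 kcal/mol. As for the size of the gap, the blind forecast of 3.0 kcal/mol for the gap by which the trifluoromethyl member would lie below the other, both barriers taken in electronic energy above the separated molecules at ωB97M-V/def2-TZVP//B3LYP-D3(BJ)/def2-SVP in the gas phase, came out 6.9 kcal/mol too small. Setting the two members side by side, the barrier in electronic energy above the separated molecules at ωB97M-V/def2-TZVP//B3LYP-D3(BJ)/def2-SVP in the gas phase of the methoxy member lies 9.9 kcal/mol above that of the trifluoromethyl member.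

Now we look at each transition state, one bond at a time. We start at the carbon that carries the changed group. C6-C4 at the transition state of the trifluoromethyl member, 2.07 Å, is longer than that bond at the transition state of the methoxy member, 1.95 Å. At the aldehyde end, C9-C2 at the transition state of the trifluoromethyl member, 2.58 Å, is longer than that bond at the transition state of the methoxy member, 2.52 Å.

To say how far each bond has come, we need a measure: the bond orders are of Wiberg's kind, in the IAO basis, at B3LYP-D3(BJ)/def2-SVP. Inside each member, we compare the two forming bonds. C6-C4 is further along than C9-C2 at the transition state of the trifluoromethyl member, and at the transition state of the methoxy member, C9-C2 is less advanced than C6-C4. How far have the two bonds come between them? The mean share of their change in bond order that the two forming bonds have made at the transition state of the methoxy member, 40%, is larger than that at the transition state of the trifluoromethyl member, 33%. Along the path, the transition state of the trifluoromethyl member is early, and the transition state of the methoxy member is central. How evenly do the two bonds change? The synchronicity at the transition state of the trifluoromethyl member, 0.67, and that at the transition state of the methoxy member, 0.68, are about the same.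

Where does each step end? The reaction energy in electronic energy between the separate, relaxed molecules of the two sides at ωB97M-V/def2-TZVP//B3LYP-D3(BJ)/def2-SVP in the gas phase for the trifluoromethyl member, -49.8 kcal/mol, is lower than that for the methoxy member, -37.8 kcal/mol.

Does the barrier go along with the C6-C4 distance at the transition state?

In this pair the lower barrier in electronic energy above the separated molecules at ωB97M-V/def2-TZVP//B3LYP-D3(BJ)/def2-SVP in the gas phase goes with the longer C6-C4 distance at the transition state.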